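Bonds to make and break in `CCC[C:9]1=[CH:6][CH:3]=[CH:4][C@@:2]1(C)[CH:7]=O>>CCC[C:9]1=[C:2](C)[C@H:4]([CH:7]=O)[CH:3]=[CH:6]1`: C7-C4 forms and C7-C2 breaks. Going through the two sides atom by atom, C7 is the aldehyde carbon, and it starts on C2, the ring carbon that also bears the methyl group. It ends on C4, which keeps its hydrogen. The propyl chain stays on C9. The ring is five-membered on both sides. The double bonds move as well: C2-C9 rises to a double bond, C3-C6 rises to a double bond, C4-C3 drops to a single bond and C6-C9 drops to a single bond.

The step drawn here, read from left to right, is a [1,5]-sigmatropic shift of an acyl group around a cyclopentadiene ring.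

Open points for later me: how high is the climb, what becomes of that number when the kind of energy changes, and what does it do when only the method changes? And where does the step end?

The convention for these notes: unless something else is named, barriers are counted from the reactant at its lowest located minimum and given in electronic energy, in the gas phase, at ωB97M-V/def2-TZVP//B3LYP-D3(BJ)/def2-SVP. The calculation finds a 15.0 kcal/mol barrier in electronic energy above the reactant at its lowest located minimum at ωB97M-V/def2-TZVP//B3LYP-D3(BJ)/def2-SVP in the gas phase for this step.

Zero-point energy is the vibrational energy a molecule retains even at absolute zero. Folding it in brings a 14.1 kcal/mol barrier in electronic energy with zero-point energy above the reactant at its lowest located minimum at ωB97M-V/def2-TZVP//B3LYP-D3(BJ)/def2-SVP in the gas phase. On the geometry's own level, at B3LYP-D3(BJ)/def2-SVP in the gas phase, electronic energy with zero-point energy in place of electronic energy moves the barrier, counted from the reactant at its lowest located minimum, by 0.9 kcal/mol: the two values count as about the same. Enthalpy is the next kind, with a 13.8 kcal/mol barrier in enthalpy above the reactant at its lowest located minimum at ωB97M-V/def2-TZVP//B3LYP-D3(BJ)/def2-SVP in the gas phase. At B3LYP-D3(BJ)/def2-SVP in the gas phase, enthalpy in place of electronic energy lowers the barrier, counted from the reactant at its lowest located minimum, by 1.2 kcal/mol. Free energy comes after that, with a 14.5 kcal/mol barrier in free energy (harmonic, 1 atm) above the reactant at its lowest located minimum at ωB97M-V/def2-TZVP//B3LYP-D3(BJ)/def2-SVP in the gas phase. At B3LYP-D3(BJ)/def2-SVP in the gas phase, free energy (harmonic, 1 atm) in place of electronic energy moves the barrier, counted from the reactant at its lowest located minimum, by 0.5 kcal/mol: the two values count as about the same. The low modes get their own treatment in a 14.4 kcal/mol barrier in free energy (low modes after Grimme, 1 atm) above the reactant at its lowest located minimum at ωB97M-V/def2-TZVP//B3LYP-D3(BJ)/def2-SVP in the gas phase. At B3LYP-D3(BJ)/def2-SVP in the gas phase, free energy (low modes after Grimme, 1 atm) in place of electronic energy moves the barrier, counted from the reactant at its lowest located minimum, by 0.6 kcal/mol: the two values count as about the same. The standard state is the remaining switch, and it brings a 14.5 kcal/mol barrier in free energy (harmonic, 1 M) above the reactant at its lowest located minimum at ωB97M-V/def2-TZVP//B3LYP-D3(BJ)/def2-SVP in the gas phase. With the low modes treated as well, the step carries a 14.4 kcal/mol barrier in free energy (low modes after Grimme, 1 M) above the reactant at its lowest located minimum at ωB97M-V/def2-TZVP//B3LYP-D3(BJ)/def2-SVP in the gas phase.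

Now the method. Level after level on the same structures (the saddle point and the minima on both sides, from B3LYP-D3(BJ)/def2-SVP), the barrier in electronic energy above the reactant at its lowest located minimum in the gas phase reads 14.3 kcal/mol at B3LYP-D3(BJ)/def2-SVP, 12.9 kcal/mol at B3LYP/6-31G(d), 13.9 kcal/mol at B3LYP-D3(BJ)/6-31G(d), 11.0 kcal/mol at PBE0-D3(BJ)/def2-TZVP and 15.0 kcal/mol at ωB97M-V/def2-TZVP. Each of these can also be set against the geometry's own level, one at a time. To start, from B3LYP-D3(BJ)/def2-SVP to B3LYP/6-31G(d)//B3LYP-D3(BJ)/def2-SVP the barrier, counted from the reactant at its lowest located minimum, falls by 1.4 kcal/mol; both barriers are in electronic energy in the gas phase. Next, from B3LYP-D3(BJ)/def2-SVP to B3LYP-D3(BJ)/6-31G(d)//B3LYP-D3(BJ)/def2-SVP the barrier, counted from the reactant at its lowest located minimum, moves by 0.4 kcal/mol: the two values count as about the same; both barriers are in electronic energy in the gas phase. And for the remaining one, from B3LYP-D3(BJ)/def2-SVP to PBE0-D3(BJ)/def2-TZVP//B3LYP-D3(BJ)/def2-SVP the barrier, counted from the reactant at its lowest located minimum, falls by 3.3 kcal/mol; both barriers are in electronic energy in the gas phase.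

The step has a -0.2 kcal/mol reaction energy in electronic energy between the minima at the two ends of the path at B3LYP-D3(BJ)/def2-SVP in the gas phase. It ends with a -0.4 kcal/mol reaction energy in electronic energy between the minima at the two ends of the path at ωB97M-V/def2-TZVP//B3LYP-D3(BJ)/def2-SVP in the gas phase.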